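What do the drawn structures say before any energy is asked for? In `C[C:4](=O)[C:7](N)(N)[C:8](N)=[O:1]` the carbon C7 carries two amino groups and sits between two carbonyl carbons. One is C4, the acetyl carbon, which also bears a methyl group. The other is C8, the amide carbon, which bears an amino group and the oxygen O1. In `C[C:4](=O)[O:1][C:8](N)=[C:7](N)N` the acetyl group is attached to O1. So C7-C4 breaks and C4-O1 forms, C8-O1 drops to a single bond, and C7-C8 rises to a double bond. The acetyl group has moved from carbon to oxygen, across the atoms C7, C8 and O1. At the saddle point the reacting atoms C4, C7, C8 and O1 form a ring of four atoms.

What has to be fixed before a barrier means anything? The geometries were found at B3LYP-D3(BJ)/def2-SVP, and the convention must be stated: what follows is electronic energy at B3LYP-D3(BJ)/def2-SVP in the gas phase wherever nothing else is named, with each barrier counted from the minimum at the reactant end of the path.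

How high is the climb at the geometry's own level? The calculation gives a barrier in electronic energy above the minimum at the reactant end of the path at B3LYP-D3(BJ)/def2-SVP in the gas phase that comes to 46.2 kcal/mol. What remains when the dispersion term is left out? The calculation then gives a barrier in electronic energy above the minimum at the reactant end of the path at B3LYP/def2-SVP//B3LYP-D3(BJ)/def2-SVP in the gas phase that comes to 45.7 kcal/mol. What does a single point with another level and a triple-zeta basis set give? The answer of the calculation is a barrier in electronic energy above the minimum at the reactant end of the path at M06-2X/def2-TZVP//B3LYP-D3(BJ)/def2-SVP in the gas phase that comes to 49.9 kcal/mol. And the third of the other levels? Here the calculation gives a barrier in electronic energy above the minimum at the reactant end of the path at ωB97M-V/def2-TZVP//B3LYP-D3(BJ)/def2-SVP in the gas phase that comes to 50.1 kcal/mol.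

Where does the product end lie? The calculation gives a reaction energy in electronic energy between the minima at the two ends of the path at B3LYP-D3(BJ)/def2-SVP in the gas phase that comes to 20.6 kcal/mol. Next comes a reaction energy in electronic energy between the minima at the two ends of the path at B3LYP/def2-SVP//B3LYP-D3(BJ)/def2-SVP in the gas phase that comes to 19.4 kcal/mol. The calculation then gives a reaction energy in electronic energy between the minima at the two ends of the path at M06-2X/def2-TZVP//B3LYP-D3(BJ)/def2-SVP in the gas phase that comes to 19.4 kcal/mol. The fourth value of the calculation is a reaction energy in electronic energy between the minima at the two ends of the path at ωB97M-V/def2-TZVP//B3LYP-D3(BJ)/def2-SVP in the gas phase that comes to 22.1 kcal/mol.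

How much does the barrier move against the geometry's own level? According to the calculation, at B3LYP-D3(BJ)/def2-SVP, in electronic energy, the D3(BJ) dispersion term moves the barrier, counted from the minimum at the reactant end of the path, by 0.5 kcal/mol, which counts as about the same. As for the next level, the calculation finds that going from B3LYP-D3(BJ)/def2-SVP to M06-2X/def2-TZVP//B3LYP-D3(BJ)/def2-SVP, in electronic energy in the gas phase, raises the barrier, counted from the minimum at the reactant end of the path, by 3.8 kcal/mol. For the remaining level it finds that going from B3LYP-D3(BJ)/def2-SVP to ωB97M-V/def2-TZVP//B3LYP-D3(BJ)/def2-SVP, in electronic energy in the gas phase, raises the barrier, counted from the minimum at the reactant end of the path, by 3.9 kcal/mol.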